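Take nothing on trust; read the bonds off the drawing: `C[O:6][CH:8](N)[CH2:9][N:4](C)O>>C[O:6][CH2:9][CH:8](N)[N:4](C)O`. The chain is a methoxy group on C8, an amino group on the same carbon, then the methylene C9, then N4 with its methyl and hydroxyl groups. In the product the methoxy oxygen O6 stands on C9 and N4 stands on C8. Two bonds form, C8-N4 and C9-O6. Two bonds break, C8-O6 and C9-N4. The reacting atoms C8, O6, C9 and N4 make a ring of four atoms at the transition state.

Atom by atom, the IAO charge, at B3LYP-D3(BJ)/def2-SVP, in e at the reactant end of the path, then at the transition state, then at the product end: C8 0.18, 0.14, 0.08; O6 -0.41, -0.52, -0.39; C9 -0.16, -0.07, -0.03; N4 -0.09, -0.28, -0.12.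

N4 is the nitrogen of the hydroxylamine group, bonded to a methyl carbon, a hydroxyl oxygen and one carbon of the C8-C9 backbone at each end of the path. O6 is the ether oxygen, held between its methyl group and one backbone carbon in both drawings. For these two atoms the calculation finds that N4 is more negative at the transition state than at either end of the path: by 0.19 e than at the reactant end, by 0.16 e than at the product end; O6 is more negative at the transition state than at either end of the path: by 0.11 e than at the reactant end, by 0.13 e than at the product end. C8 and C9 are the two backbone carbons between which N4 and O6 trade places, and with them counted in, taken together, the labelled atoms bear more charge, whatever its sign, at the transition state than at either end of the path.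

Do the four bonds of the ring C8, O6, C9, N4 change at one pace?

Bond by bond, the Wiberg order (IAO basis, at B3LYP-D3(BJ)/def2-SVP) at the reactant end of the path, then at the transition state, then at the product end: C8-N4 0.03, 0.16, 0.95; C9-O6 0.03, 0.43, 0.98; C8-O6 0.93, 0.20, 0.03; C9-N4 1.00, 0.35, 0.01.

Each backbone carbon gives up one heteroatom and takes on the other, C8 exchanging O6 for N4 and C9 exchanging N4 for O6. Over these four bonds, the synchronicity at the transition state is 0.70: it is counted over the bonds that form or break (C8-N4, C9-O6, C8-O6 and C9-N4), and 1 would mean that all of them have gone through the same share of their change in bond order.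

What does the passage of O6 and N4 across the C8-C9 bond cost? For the swap of the methoxy group and the hydroxylamine nitrogen the computed path has a barrier of 86.4 kcal/mol in electronic energy above the minimum at the reactant end of the path at ωB97M-V/def2-TZVP//B3LYP-D3(BJ)/def2-SVP in the gas phase.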